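In the step `C[C@H:4]1[CH:3]=[CH:5][CH2:2][S@:7](=O)[O:1]1>>C/[CH:4]=[CH:3]\[CH:5]=[CH2:2].O=[S:7]=[O:1]`, the reactant is a six-membered ring made of O1, C4, C3, C5, C2 and S7. A methyl group stands on C4, which is also bonded to the ring oxygen O1. C2 is a methylene carbon bonded to S7, and S7 carries a second oxygen outside the ring. C3 and C5 share the one carbon-carbon double bond of the ring.

As drawn, from left to right, this step is a retro-hetero-Diels-Alder loss of sulfur dioxide from a sultine to a diene.

Two bonds must break, C2-S7 and C4-O1. In the drawn products, C2-C5 rises to a double bond, C3-C4 rises to a double bond and O1-S7 rises to a double bond, while C5-C3 drops to a single bond.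

How hard should this be? The forecaster reasoned that the carbon-sulfur and carbon-oxygen bonds would both be moderately weak. Sulfur dioxide should leave as a stable molecule, and the forecaster argued that the diene would gain full conjugation. It thought the methyl group on C4 would loosen the carbon-oxygen bond. For the overall balance, the forecaster argued that two sigma bonds would give way to only a sulfur-oxygen pi bond and a carbon-carbon pi bond. The stable fragments should offset much of that loss, and the forecaster judged that the products would still lie on the uphill side.

What follows is electronic energy at ωB97M-V/def2-TZVP on geometries from B3LYP-D3(BJ)/def2-SVP in the gas phase wherever nothing else is named, with each barrier counted from the reactant at its lowest located minimum. At the endo transition state, the reacting atoms form a ring of six atoms. The calculation finds a 29.7 kcal/mol barrier in electronic energy above the reactant at its lowest located minimum at ωB97M-V/def2-TZVP//B3LYP-D3(BJ)/def2-SVP in the gas phase. Concerning the height of this saddle point, the blind forecast of 26.0 kcal/mol for the barrier in electronic energy above the reactant at its lowest located minimum at ωB97M-V/def2-TZVP//B3LYP-D3(BJ)/def2-SVP in the gas phase lies 3.7 kcal/mol under the calculated value.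

Zero-point energy is the first term to enter, and with it the count stands at a 27.9 kcal/mol barrier in electronic energy with zero-point energy above the reactant at its lowest located minimum at ωB97M-V/def2-TZVP//B3LYP-D3(BJ)/def2-SVP in the gas phase. Going from electronic energy to electronic energy with zero-point energy at B3LYP-D3(BJ)/def2-SVP in the gas phase lowers the barrier, counted from the reactant at its lowest located minimum, by 1.8 kcal/mol. Enthalpy comes next, as a 28.2 kcal/mol barrier in enthalpy above the reactant at its lowest located minimum at ωB97M-V/def2-TZVP//B3LYP-D3(BJ)/def2-SVP in the gas phase. The move to free energy yields a 27.7 kcal/mol barrier in free energy (harmonic, 1 atm) above the reactant at its lowest located minimum at ωB97M-V/def2-TZVP//B3LYP-D3(BJ)/def2-SVP in the gas phase.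

The treatment of low modes after Grimme gives each vibration an entropy between that of a harmonic oscillator and that of a free rotor, closer to the rotor the softer the vibration, while zero-point energy and enthalpy stay harmonic. With that treatment the count stands at a 27.6 kcal/mol barrier in free energy (low modes after Grimme, 1 atm) above the reactant at its lowest located minimum at ωB97M-V/def2-TZVP//B3LYP-D3(BJ)/def2-SVP in the gas phase. Going from electronic energy to free energy (low modes after Grimme, 1 atm) at B3LYP-D3(BJ)/def2-SVP in the gas phase lowers the barrier, counted from the reactant at its lowest located minimum, by 2.1 kcal/mol. The molar standard state then gives a 27.7 kcal/mol barrier in free energy (harmonic, 1 M) above the reactant at its lowest located minimum at ωB97M-V/def2-TZVP//B3LYP-D3(BJ)/def2-SVP in the gas phase, and with the low-mode treatment a 27.6 kcal/mol barrier in free energy (low modes after Grimme, 1 M) above the reactant at its lowest located minimum at ωB97M-V/def2-TZVP//B3LYP-D3(BJ)/def2-SVP in the gas phase.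

The count can also start at the end of the path itself, which gives a 29.7 kcal/mol barrier in electronic energy above the minimum at the reactant end of the path at ωB97M-V/def2-TZVP//B3LYP-D3(BJ)/def2-SVP in the gas phase.

Where does the step lead? The path ends at a reaction energy in electronic energy between the minima at the two ends of the path at ωB97M-V/def2-TZVP//B3LYP-D3(BJ)/def2-SVP in the gas phase that comes to 8.9 kcal/mol. The geometry method gives a reaction energy in electronic energy between the minima at the two ends of the path at B3LYP-D3(BJ)/def2-SVP in the gas phase that comes to 10.6 kcal/mol. Separation brings a reaction energy in electronic energy between the separate, relaxed molecules of the two sides at ωB97M-V/def2-TZVP//B3LYP-D3(BJ)/def2-SVP in the gas phase that comes to 11.2 kcal/mol. The blind forecast of 3.0 kcal/mol for the reaction energy in electronic energy between the separate, relaxed molecules of the two sides at ωB97M-V/def2-TZVP//B3LYP-D3(BJ)/def2-SVP in the gas phase lies 8.2 kcal/mol under the calculated value.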